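Start with what sits on the reacting atoms. In `C[N-:2][N+:1]#[C:5]C(F)(F)F` the nitrogen N2 carries a methyl group and the negative charge, the central nitrogen N1 carries the positive charge, and C5, triple-bonded to N1, carries the trifluoromethyl group. In `CCC[C:7]#[C:4]C` the triple bond joins C7, which carries a propyl chain, to C4, which carries a methyl group. The whole step is drawn as `C[N-:2][N+:1]#[C:5]C(F)(F)F.CCC[C:7]#[C:4]C>>CCC[c:7]1[n:2](C)[n:1][c:5](C(F)(F)F)[c:4]1C`. Two bonds form, C5-C4 and N2-C7, and the product has a five-membered ring with both nitrogens next to each other in it.

The step drawn here, read from left to right, is a 1,3-dipolar cycloaddition of a nitrile imine to an alkyne.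

The saddle point and the minima on both sides were optimised at B3LYP-D3(BJ)/def2-SVP. At that saddle point the reacting atoms C4, C5, N1, N2 and C7 form a ring of five atoms. The two other levels, M06-2X/def2-TZVP and ωB97X-D/def2-TZVP, are single points on those structures.

A chemist who picks up a barrier from a paper has to ask which level stands behind it. What happens to this barrier when the level changes? How high is it at each level? And how much energy does the step give out at each?

Unless the sentence names something else, read every energy as electronic energy at B3LYP-D3(BJ)/def2-SVP in the gas phase and every barrier as measured from the separated molecules.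

Taking the two other levels in turn, set against B3LYP-D3(BJ)/def2-SVP, M06-2X/def2-TZVP//B3LYP-D3(BJ)/def2-SVP raises the barrier, counted from the separated molecules, by 6.8 kcal/mol; both barriers are in electronic energy in the gas phase. Next in line, set against B3LYP-D3(BJ)/def2-SVP, ωB97X-D/def2-TZVP//B3LYP-D3(BJ)/def2-SVP raises the barrier, counted from the separated molecules, by 6.5 kcal/mol; both barriers are in electronic energy in the gas phase.

Now to the heights themselves, where the barrier in electronic energy above the separated molecules in the gas phase, always with the saddle point and the minima on both sides as optimised at B3LYP-D3(BJ)/def2-SVP, comes to 5.3 kcal/mol at B3LYP-D3(BJ)/def2-SVP, 12.1 kcal/mol at M06-2X/def2-TZVP and 11.8 kcal/mol at ωB97X-D/def2-TZVP.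

That leaves the product side, `CCCc1c(C)c(C(F)(F)F)nn1C`, set against the two starting molecules. The calculation arrives at a reaction energy of -114.4 kcal/mol at B3LYP-D3(BJ)/def2-SVP in the gas phase, in electronic energy, between the separate, relaxed molecules of the two sides. The second value for this step is a reaction energy of -112.2 kcal/mol at M06-2X/def2-TZVP//B3LYP-D3(BJ)/def2-SVP in the gas phase, in electronic energy, between the separate, relaxed molecules of the two sides. The third value is a reaction energy of -115.1 kcal/mol at ωB97X-D/def2-TZVP//B3LYP-D3(BJ)/def2-SVP in the gas phase, in electronic energy, between the separate, relaxed molecules of the two sides.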